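`[BH3-:5][NH3+:3].COC[C:4](c1ccc(F)cc1)=[O:1]>>[BH2:5][NH2:3].COC[C@@H:4](c1ccc(F)cc1)[OH:1]`

`[BH3-:5][NH3+:3].COC[C:4](c1ccccc1F)=[O:1]>>[BH2:5][NH2:3].COC[C@H:4](c1ccccc1F)[OH:1]`

Each of the two reactions drawn here, read from left to right, is a transfer of two hydrogens from an amine borane to a carbonyl group.

The single change between the two structures is where the fluorine stands on the aryl ring. In the 4-fluorophenyl member it is on the ring carbon opposite the one bonded to C4, five bonds from C4. In the 2-fluorophenyl member it is on a ring carbon right beside that one, three bonds from C4. Note for later: the ring itself is bonded to C4, an atom that gains a bond, while the fluorine is further off in both members, on no reacting atom and next to none.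

Everything else is shared. One molecule is ammonia borane, drawn with a formal negative charge on B5 and a formal positive charge on N3; B5 carries H5 and N3 carries H3. The other is an aryl ketone: C4 is double-bonded to O1 and also carries a methoxymethyl group. Two bonds form, H3-O1 and H5-C4. Two break, H3-N3 and B5-H5. C4-O1 drops to a single bond. On the right stand aminoborane, with B5 bonded to N3, and a secondary alcohol: O1 carries the former H3, and C4 carries the former H5, O1, the methoxymethyl group and the fluorinated ring.

For either member a barrier is the height above the separated molecules; both levels are asked on one set of geometries, optimised at B3LYP-D3(BJ)/def2-SVP; every barrier below is an electronic energy in the gas phase; gaps of 1.0 kcal/mol or less are left uncalled.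

At M06-2X/def2-TZVP the barrier is 5.2 kcal/mol for the 4-fluorophenyl member and 3.8 kcal/mol for the 2-fluorophenyl member, a gap of 1.4 kcal/mol with the 2-fluorophenyl member as the lower.

The barriers at ωB97M-V/def2-TZVP are 6.9 kcal/mol for the 4-fluorophenyl member and 5.8 kcal/mol for the 2-fluorophenyl member; the gap is 1.1 kcal/mol, and the lower barrier is the 2-fluorophenyl member's.

Set against M06-2X/def2-TZVP, ωB97M-V/def2-TZVP moves the 4-fluorophenyl member's barrier by +1.7 kcal/mol and the 2-fluorophenyl member's by +2.0 kcal/mol; taken as the 2-fluorophenyl member's barrier less the 4-fluorophenyl member's, the gap is -1.4 kcal/mol at M06-2X/def2-TZVP and -1.1 kcal/mol at ωB97M-V/def2-TZVP, a move of 0.3 kcal/mol.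

Taking the counted pairs of the class together, 85 pairs of 88 reactions, a gap moves by 0.2 kcal/mol in the median where a barrier moves by 1.9 kcal/mol (sizes alone), and by 0.3 kcal/mol or less in eight pairs of ten; among the 49 pairs with a called gap at M06-2X/def2-TZVP the order is the same at ωB97M-V/def2-TZVP for 48, the other way round for none and too close to call for 1; this pair is among those counted.

As for a further pair of this class, the gap at M06-2X/def2-TZVP carries over to ωB97M-V/def2-TZVP as it is, within 0.3 kcal/mol in eight cases of ten; a single barrier is another matter: its median move, 1.9 kcal/mol, is at least twice the gap's, 0.2 kcal/mol; what is counted is how the change of level carries through a pair, not the error of either level.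

This pair's gap moves by 0.3 kcal/mol, within the 0.3 kcal/mol that eight of ten keep; the order of the two holds, with the 2-fluorophenyl member the lower at M06-2X/def2-TZVP as at ωB97M-V/def2-TZVP.

How often such an estimate holds was counted on some computed cases of the class; for further cases it may hold less often.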